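`C/[CH:8]=[CH:11]\[CH:7]=[C:12](\C)O>>C[CH:8]1[CH:11]=[CH:7][C:12]1(C)O` is the first reaction, `O=C[NH:5][CH:6]1C[CH2:9]1>>O=C[NH+:5]=[C-:6]C[CH3:9]` is the second reaction. Notes for later: go through each drawing atom by atom, then bring in the computed numbers.

The first reaction. What goes in is `C/[CH:8]=[CH:11]\[CH:7]=[C:12](\C)O`, an open chain of six carbons with two conjugated double bonds and a hydroxyl group, a dienol. C8 is one end of the diene and carries a methyl group and one hydrogen. C11 and C7 are the two inner carbons, each with one hydrogen. C12 is the other end; it carries a methyl group and the hydroxyl group and has no hydrogen of its own. The double bonds are drawn between C8 and C11 and between C7 and C12, with a single bond from C11 to C7 in the middle. Now the changes. The two ends of the diene meet: C12-C8 forms. It is the one new bond, and nothing breaks outright. Around it the chain reshuffles: C12-C7 drops to a single bond, C7-C11 rises to a double bond, and C11-C8 drops to a single bond. At the saddle point the reacting atoms make a ring of four atoms. What comes out is `C[CH:8]1[CH:11]=[CH:7][C:12]1(C)O`, a cyclobutene. C8 keeps its methyl group and its hydrogen, C12 keeps its methyl group and its hydroxyl group, and both now have four single bonds. New at the end: a ring and one carbon-carbon single bond. Gone: one of the two double bonds. Every hydrogen is still on the atom where it started.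

Each barrier is counted from the minimum at the reactant end of the path; all stand at ωB97M-V/def2-TZVP on geometries from B3LYP-D3(BJ)/def2-SVP in the gas phase. Temperature 298.15 K; zero-point and thermal terms from a frequency calculation at B3LYP-D3(BJ)/def2-SVP. The first reaction's barrier in kcal/mol: electronic energy 58.7; with zero-point energy 56.9; enthalpy 56.6; free energy (harmonic, 1 atm) 57.4; free energy (low modes after Grimme, 1 M) 57.4.

The second reaction. What goes in is `O=C[NH:5][CH:6]1C[CH2:9]1`, a formamide whose nitrogen bears a cyclopropyl group. The ring has three carbons. N5 is bonded to the formyl carbon and to C6, and it holds one hydrogen. C6 is the ring carbon attached to N5, and it carries H6. C9 is one of the two methylene carbons of the cyclopropane; the other methylene has no label and keeps all its bonds. Now the changes. C6-H6 breaks and C9-H6 forms, which moves the hydrogen from one ring carbon to its neighbour. In the same step C6-C9 breaks, and the cyclopropane is open. N5-C6 rises to a double bond. Count: two bonds break, one forms. At the saddle point three of the four named atoms, C6, H6 and C9, form a ring, and a bond that changes, the one to N5, lies outside it. What comes out is `O=C[NH+:5]=[C-:6]C[CH3:9]`. C9 is now a methyl group at the end of an ethyl chain, and the unlabelled methylene links it to C6. C6 has no hydrogen left and is drawn with a negative formal charge. N5 is drawn with a positive formal charge and still holds its hydrogen and the formyl group. New at the end: two formal charges, a carbon-nitrogen double bond, a methyl group. Gone: the ring.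

The second reaction's barrier in kcal/mol: electronic energy 59.8; with zero-point energy 56.2; enthalpy 56.2; free energy (harmonic, 1 atm) 56.4; free energy (low modes after Grimme, 1 M) 56.3. Moving the standard state from 1 atm to 1 M leaves both free-energy barriers as they are: in each reaction one species goes in and one saddle point comes out. What is left of the last step once the standard state is set aside, 0.0 in the first reaction and -0.1 kcal/mol in the second, is the low modes' treatment after Grimme.

Side by side, off the drawings alone. Alike: each starts from one small molecule and ends with one, each has a heteroatom on a reacting carbon, and each raises a single bond to a double bond while a ring appears or disappears. Unlike: one reaction makes a ring and the other opens one; one rearranges carbon-carbon bonds and leaves every hydrogen in place, the other passes a hydrogen between carbons; one product is drawn with neutral atoms throughout, the other with a pair of formal charges; the oxygen is a hydroxyl group in one and a formyl oxygen in the other, and nitrogen appears in one of them. Plenty differs, then.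

Reading the changing bonds off both drawings, one or more of the bonds that form or break in the second reaction end at a hydrogen atom, in the first reaction none does; both start from one molecule and end as one. Among computed ring closures of its own sort, the first reaction's zero-point step, -1.8 kcal/mol, lies between the first and the last tenth of the 2,894 reactions from one molecule with no hydrogen among the atoms whose bonds form or break, whose changing bonds close a ring of four: median -1.9, first and last tenth -3.3 and -0.8 kcal/mol. For the carbon-to-carbon hydrogen shift, -3.6 kcal/mol is the second reaction's zero-point step; the 830 reactions from one molecule, where a hydrogen goes from carbon to carbon, have a median of -3.7, with the first tenth at -5.2 and the last at -2.7 kcal/mol: it lies between the two tenths. Closure next to shift, in the calculation: adding zero-point energy moves the second reaction's barrier by -3.6 and the first reaction's by -1.8 kcal/mol: the second reaction's step is the lower by 1.8 kcal/mol. Counting bonds to hydrogen off the drawings gives ten in the dienol and seven in the formamide; above 2,500 cm-1 the first reaction has ten modes in the reactant and ten at the saddle point, the second seven and six; in both the first count equals the number of bonds to hydrogen atoms. With C6-H6 the bond that breaks and C9-H6 the one that forms in the second reaction, of the two zero-point steps the modes above 2,500 cm-1 give -0.3 in the first reaction and -4.7 kcal/mol in the second, 4.4 kcal/mol apart, the lower in the second reaction; all other modes together give -1.5 in the first and +1.1 kcal/mol in the second. Between a ring closure and a hydrogen shift, the zero-point step is the lower where a hydrogen is among the atoms whose bonds form or break, as in 79 of 100 pairs of this kind. In the second reaction the bond to hydrogen that is being broken has lost its stiff stretch at the saddle point: that motion has become the way over the barrier; half a quantum of a stretch near 3,000 cm-1, some 4 kcal/mol, is no longer there to be paid. For the cyclobutene closure and the cyclopropane opening, in electronic energy the second reaction's barrier is the higher by 1.1 kcal/mol; in free energy (low modes after Grimme, 1 M) the first reaction's is, by 1.1 kcal/mol: the order has turned round.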